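`CS[C:6](=[S:5])[O:7][CH2:1][C@@H:2](C)C=O`

H2-S5 has to be made, and H2-C2 and C1-O7 have to be broken, in this reaction: `CS[C:6](=[S:5])[O:7][CH2:1][C@@H:2](C)C=O>>CS[C:6]([SH:5])=[O:7].C[C:2](C=O)=[CH2:1]`. The step drawn here, read from left to right, is a Chugaev elimination.

The starting material, `CS[C:6](=[S:5])[O:7][CH2:1][C@@H:2](C)C=O`, is an aldehyde with a xanthate group on its side chain. Next to the formyl group stands C2, a stereocentre as drawn, which carries a methyl group, the lone hydrogen H2 and the methylene carbon C1. C1 bears two hydrogens and is tied to O7. O7 leads on to C6, the carbon of the xanthate group. C6 holds O7 by a single bond, S5 by a double bond, and a methylthio group that stays on it through the step. S5 has no other partner in the reactant.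

The hydrogen has to pass from carbon to sulfur: H2 leaves C2 and the new H2-S5 bond forms. C1-O7 breaks, which cuts the molecule in two. The reacting atoms C1, C2, H2, S5, C6 and O7 form a ring of six atoms at the saddle point, and there the calculation has the formyl group's carbonyl turned s-cis to the forming C2-C1 double bond.

Two molecules come out. One is the unsaturated aldehyde `[CH2:1]=[C:2](C)C=O`, where C2-C1 rises to a double bond, C1 is a terminal methylene end, and C2 keeps its methyl and formyl groups and is a stereocentre no longer. The other is `CS[C:6](=[O:7])[SH:5]`, where O7-C6 rises to a double bond, C6-S5 drops to a single bond, and S5 now bears the former H2 as a thiol.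

Electronic energies in the gas phase, barriers from the reactant at its lowest located minimum; both levels on geometries from B3LYP-D3(BJ)/def2-SVP. From B3LYP-D3(BJ)/def2-SVP to B3LYP-D3(BJ)/def2-TZVP this step's barrier goes from 34.9 kcal/mol to 33.6 kcal/mol: by -1.3 kcal/mol. Among the 105 steps of its class computed alike the median move is -1.6 kcal/mol; between -2.3 kcal/mol and -1.0 kcal/mol lie eight of ten: this step lies inside that span. A next step of this class computed alike: its barrier at B3LYP-D3(BJ)/def2-SVP plus the class's median, give or take 0.7 kcal/mol, is what to expect at B3LYP-D3(BJ)/def2-TZVP: it held in eight of ten or more of these steps. For this step too the sum came within the allowance: 33.3 kcal/mol, 0.3 kcal/mol from its barrier at B3LYP-D3(BJ)/def2-TZVP; without the median added the miss is 1.3 kcal/mol; this step is one of the 105 steps counted.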